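`O[C@@H]1[C@@H:1]2[O:9]C[C@H:8]12`

Before any number is trusted, what has to happen to the atoms? C1-H1 breaks and C8-H1 forms, which moves the hydrogen from C1 to the neighbouring carbon C8. In the same step C1-C8 breaks. The reactant `O[C@@H]1[C@@H:1]2[O:9]C[C@H:8]12` is drawn with a three-membered carbon ring sharing the edge C1-C8 with a four-membered ring that holds O9. With that edge gone, the product `O[C@@H]1[C-:1]=[O+:9]C[CH2:8]1` has a single five-membered ring. There C1 is drawn with a negative formal charge and O9 with a positive one, and O9-C1 rises to a double bond. At the saddle point, three of the four named atoms form a ring, and one of the changing bonds lies outside it.

What must be settled before an energy means anything? The level, the medium, the kind of energy and the zero. Here barriers are counted from the minimum at the reactant end of the path; unless something else is named they are given in electronic energy, in the gas phase, at B3LYP-D3(BJ)/def2-SVP. The saddle point and the minima on both sides were optimised at B3LYP-D3(BJ)/def2-SVP; every other level is a single point on those structures.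

How high is the barrier at the geometry's own level, and what do the other three levels make of the same saddle point? In answer, keeping the structures of the saddle point and of the minima on both sides as B3LYP-D3(BJ)/def2-SVP gave them, the barrier in electronic energy above the minimum at the reactant end of the path in the gas phase is 60.3 kcal/mol at B3LYP-D3(BJ)/def2-SVP, 60.6 kcal/mol at B3LYP/def2-SVP, 60.6 kcal/mol at M06-2X/def2-TZVP and 58.5 kcal/mol at ωB97M-V/def2-TZVP.

And what does the step cost between its two ends? The geometry's own level yields a 7.2 kcal/mol reaction energy in electronic energy between the minima at the two ends of the path at B3LYP-D3(BJ)/def2-SVP in the gas phase. Leaving out the dispersion term, one obtains a 7.6 kcal/mol reaction energy in electronic energy between the minima at the two ends of the path at B3LYP/def2-SVP//B3LYP-D3(BJ)/def2-SVP in the gas phase. The next level returns a 9.7 kcal/mol reaction energy in electronic energy between the minima at the two ends of the path at M06-2X/def2-TZVP//B3LYP-D3(BJ)/def2-SVP in the gas phase. The remaining one has a 6.2 kcal/mol reaction energy in electronic energy between the minima at the two ends of the path at ωB97M-V/def2-TZVP//B3LYP-D3(BJ)/def2-SVP in the gas phase.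

Now the shifts of the barrier against the geometry's own level, in the same order. What does the dispersion term alone do? The comparison is direct: at B3LYP-D3(BJ)/def2-SVP, in electronic energy, the D3(BJ) dispersion term moves the barrier, counted from the minimum at the reactant end of the path, by 0.3 kcal/mol, which counts as about the same. What does the second change of level do? In electronic energy in the gas phase, the change from B3LYP-D3(BJ)/def2-SVP to M06-2X/def2-TZVP//B3LYP-D3(BJ)/def2-SVP moves the barrier, counted from the minimum at the reactant end of the path, by 0.3 kcal/mol, which counts as about the same. And the third? In electronic energy in the gas phase, the change from B3LYP-D3(BJ)/def2-SVP to ωB97M-V/def2-TZVP//B3LYP-D3(BJ)/def2-SVP lowers the barrier, counted from the minimum at the reactant end of the path, by 1.8 kcal/mol.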